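The bonds to be made and broken, named by their atom labels, are read from the two sides of this reaction: `C[C:4]1=[C:1](C=O)[C@H:7]2[C:2](C(F)(F)F)=[CH:10][C@@H:3]1[C:9](=O)[O:6]2>>O=[C:9]=[O:6].C[c:4]1[cH:3][cH:10][c:2](C(F)(F)F)[cH:7][c:1]1C=O`. As drawn, from left to right, this step is a retro-Diels-Alder loss of carbon dioxide from the bicyclic adduct of a 2-pyrone and an alkyne. Two bonds break, C3-C9 and C7-O6; every other change lies in bonds between atoms that are joined already on the left. On the left stands a single molecule, a bridged bicyclic lactone. Its two bridgehead carbons, C3 and C7, each carry a hydrogen and are linked by three bridges of two atoms each: C4-C1, drawn double; C2-C10, also drawn double; and C9-O6, the ester unit, with a carbonyl oxygen on C9. The formyl group sits on C1, the trifluoromethyl group on C2 and the methyl group on C4, and C10 carries a hydrogen. On the right stand two molecules. C9, O6 and the carbonyl oxygen make up carbon dioxide, `O=[C:9]=[O:6]`. In it O6-C9 rises to a double bond. The other product is `C[c:4]1[cH:3][cH:10][c:2](C(F)(F)F)[cH:7][c:1]1C=O`, a benzene ring carrying the formyl, methyl and trifluoromethyl groups. On this side C3 and C7 are ring carbons, each bonded to a hydrogen. Within the ring, C3-C10, C3-C4, C2-C7 and C7-C1, drawn single on the left, gain double-bond character, and C4-C1 and C10-C2, drawn double on the left, become bonds of the benzene ring. In this class one molecule becomes two; geometries, harmonic frequencies and energies are all computed at B3LYP-D3(BJ)/def2-SVP in the gas phase; both reaction energies are taken between the separate, relaxed molecules of the two sides, the reactant side's energy being taken off the product side's. This step's reaction energy is -45.5 kcal/mol in electronic energy and -47.7 kcal/mol with zero-point energy: a correction of -2.2 kcal/mol. Zero-point energy is what vibrations hold even at absolute zero; where one molecule splits, some of its vibrations turn into translation and rotation of the two parts, which takes from the product side's zero-point energy. Leaving the class aside and counting all 8,144 computed steps in which one molecule becomes two, none larger than 24 non-hydrogen atoms, -3.8 kcal/mol is the median correction, and from -5.0 kcal/mol to -2.4 kcal/mol lie four in five; so a step of no known class is estimated by its electronic reaction energy less 3.8 kcal/mol, with 1.4 kcal/mol as the margin. Set apart as this class, 367 counted steps show a median correction of -2.1 kcal/mol, with -2.4 kcal/mol to -1.6 kcal/mol for four in five; this step lies inside that range. The reaction energy with zero-point energy of a further step of this class is estimated by its electronic reaction energy less 2.1 kcal/mol, the margin being 0.5 kcal/mol, that range's farthest reach from its median; such a margin covers the correction alone and says nothing of how accurate either reaction energy is. This step by the coarser rule: -49.3 kcal/mol, against -47.7 kcal/mol from the calculation, a gap of 1.6 kcal/mol, outside that rule's margin of 1.4 kcal/mol. Worked with the class's median, -45.5 kcal/mol less 2.1 kcal/mol comes to -47.6 kcal/mol, 0.1 kcal/mol from the computed -47.7 kcal/mol, inside the class's margin of 0.5 kcal/mol; the nearer estimate is the class's.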